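The alkene `[CH2:6]=[CH:2]CC#N` has an unsubstituted methylene end, C6, and an inner carbon, C2, which bears one hydrogen and a methylene group that leads on to the cyano group. The peracid `C[C:4](=[O:5])[O:7][OH:1]` has a methyl group on the carbonyl carbon C4; O5 is the carbonyl oxygen, O7 links C4 to the outer oxygen O1, and O1 carries H1.

What has to happen? O1 ends up bonded to both alkene carbons, so C6-O1 forms and C2-O1 forms, which closes a three-membered ring in `N#CC[C@@H:2]1[CH2:6][O:1]1`. O1-O7 breaks, O1-H1 breaks and H1-O5 forms, which leaves `CC(=O)O`.

How high would one place the saddle point from the structures alone? The forecaster reasoned that the barrier would depend chiefly on how much electron density the double bond offers to the incoming oxygen. It reasoned that a terminal alkene should already be a slow substrate, and that the cyano group would drain density through the methylene spacer. The forecaster assumed that a single peracid molecule would have to move its proton unassisted.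

What of the reaction energy? The forecaster argued that a weak peroxide link and a carbon-carbon π bond would be traded for two carbon-oxygen single bonds and a carboxylic acid. It thought that the remote cyano group should change this balance only slightly.

A convention is needed at this point: what follows is electronic energy at ωB97M-V/def2-TZVP on geometries from B3LYP-D3(BJ)/def2-SVP in the gas phase wherever nothing else is named, with each barrier counted from the separated molecules. For this saddle point the calculation gives a 26.9 kcal/mol barrier in electronic energy above the separated molecules at ωB97M-V/def2-TZVP//B3LYP-D3(BJ)/def2-SVP in the gas phase. On the height of the step, the blind forecast of 20.0 kcal/mol for the barrier in electronic energy above the separated molecules at ωB97M-V/def2-TZVP//B3LYP-D3(BJ)/def2-SVP in the gas phase lies 6.9 kcal/mol under the calculated value. The blind forecast of -50.0 kcal/mol for the reaction energy in electronic energy between the separate, relaxed molecules of the two sides at ωB97M-V/def2-TZVP//B3LYP-D3(BJ)/def2-SVP in the gas phase lies 1.1 kcal/mol under the calculated value and counts as a hit.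

What does the kind of energy do to the number? With zero-point energy included, going from electronic energy to electronic energy with zero-point energy at B3LYP-D3(BJ)/def2-SVP in the gas phase moves the barrier, counted from the separated molecules, by 0.4 kcal/mol, which counts as about the same. For the enthalpy, going from electronic energy to enthalpy at B3LYP-D3(BJ)/def2-SVP in the gas phase moves the barrier, counted from the separated molecules, by 0.4 kcal/mol, which counts as about the same. Next in line stands a 37.1 kcal/mol barrier in free energy (harmonic, 1 atm) above the separated molecules at ωB97M-V/def2-TZVP//B3LYP-D3(BJ)/def2-SVP in the gas phase. A different handling of the soft vibrations yields a 38.6 kcal/mol barrier in free energy (low modes after Grimme, 1 atm) above the separated molecules at ωB97M-V/def2-TZVP//B3LYP-D3(BJ)/def2-SVP in the gas phase.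

The standard state of a free energy is the reference concentration or pressure assigned to every species, and for dissolved species the customary choice is one mole per litre. With that choice the harmonic value becomes a 35.2 kcal/mol barrier in free energy (harmonic, 1 M) above the separated molecules at ωB97M-V/def2-TZVP//B3LYP-D3(BJ)/def2-SVP in the gas phase.

From where is the climb counted? The two partners can form a complex ahead of the saddle point, and from that zero the computed value is a 29.9 kcal/mol barrier in electronic energy above the complex of the two partners at ωB97M-V/def2-TZVP//B3LYP-D3(BJ)/def2-SVP in the gas phase.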